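`COC[C:4]#[C:3][CH2:8][B:6]1OCCO1.FC[CH:5]=[O:9]`

We begin with the ring of six atoms in which the bonds change, C4, C3, C8, B6, O9 and C5, and we write the whole step on the board: `COC[C:4]#[C:3][CH2:8][B:6]1OCCO1.FC[CH:5]=[O:9]>>COC[C:4](=[C:3]=[CH2:8])[C@H:5](CF)[O:9][B:6]1OCCO1`. The step drawn here, read from left to right, is a propargylboration of an aldehyde, in which the far end of the triple bond takes the carbonyl carbon over a ring of six. We name the two molecules: partner A is `COC[C:4]#[C:3][CH2:8][B:6]1OCCO1`, which bears C3, C4, B6 and C8, and partner B is `[O:9]=[CH:5]CF`, which bears C5 and O9.

Let us read the drawing slowly. Two bonds form, C4-C5 and B6-O9, and one breaks, C8-B6. The carbonyl bond O9-C5 drops to a single bond. C3-C8 rises to a double bond. C4-C3 is drawn triple on the left and double on the right. As for the neighbours, C4 carries a methoxymethyl group, C5 carries a fluoromethyl group and a hydrogen, and C8 is a methylene end. The boron is held in a ring with two oxygens of its own.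

That leaves us with open questions. Which partner supplies the electrons? Which bond moves first? What does the ring look like at the top of the path, and how high is that top?

Take the electrons. The frontier orbitals of the separate partners speak to this: the gap from the HOMO of partner B to the LUMO of partner A at B3LYP-D3(BJ)/def2-SVP, 8.3 eV, is larger than the gap from the HOMO of partner A to the LUMO of partner B at B3LYP-D3(BJ)/def2-SVP, 5.4 eV.

Now we go to the saddle point, where the optimised structure has 2.19 Å for C4-C5 and 1.53 Å for B6-O9 and 1.74 Å for C8-B6 at the transition state. Lengths alone leave us short of a common yardstick, and we need one for all three bonds. By bond order is meant the Wiberg bond order in the IAO basis, by charge the IAO charge, at B3LYP-D3(BJ)/def2-SVP. How far has each bond come? Of the two new bonds, C4-C5 stands at 32% of its change in bond order at the transition state, and B6-O9 stands at 64% of its change in bond order. For the bond that breaks, C8-B6 stands at 29% of its change in bond order. What about the atoms of the old triple bond? In the same structure we find C3-C8 with a bond order of 1.26 and C4-C3 with a bond order of 2.40.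

Which change comes first, then? Following the path, along the path B6-O9 changes before C4-C5, and along the path B6-O9 changes before C8-B6. How many stages does the path have? The path has a single stage. And where between reactant and product does the saddle point lie? The three forming and breaking bonds have made 42% of their change in bond order on average at the transition state, and this is a central transition state.

That brings us to the energies. Unless something else is named, an energy here is an electronic energy at ωB97M-V/def2-TZVP on geometries from B3LYP-D3(BJ)/def2-SVP in the gas phase and a barrier is counted from the complex of the two partners. How high is the top? The climb comes out as a 13.7 kcal/mol barrier above the complex of the two partners, in electronic energy at ωB97M-V/def2-TZVP//B3LYP-D3(BJ)/def2-SVP in the gas phase. And where does the step end? The calculation closes it with a -33.0 kcal/mol reaction energy between the minima at the two ends of the path, in electronic energy at ωB97M-V/def2-TZVP//B3LYP-D3(BJ)/def2-SVP in the gas phase.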